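Look at the two bonds in `Fc1ccc[c:7]([CH-:5][O:9][CH2:3][CH:4]=[CH2:8])c1>>Fc1ccc[c:7]([C@@H:5]([CH2:8][CH:4]=[CH2:3])[O-:9])c1`: C8-C5 has to form and C3-O9 has to break. What else do the drawings ask of you? C4-C3 rises to a double bond, and C8-C4 drops to a single bond. Now find the charge. On the left, C5 carries the formal negative charge and is bonded to O9 and to C7 of the ring. On the right, that charge stands on O9, and C5 holds C8 as a new neighbour. The step drawn here, read from left to right, is a [2,3]-Wittig rearrangement.

The saddle point and the minima on both sides were optimised at B3LYP-D3(BJ)/def2-SVP, and every other level you meet today is a single point on those structures. Three questions are open. How high is the saddle point above the reactant? What does each level give for it? And what separates the two ends of the step?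

The level is B3LYP-D3(BJ)/def2-SVP in the gas phase, the energies are given in electronic energy and a barrier is counted from the reactant at its lowest located minimum, unless something else is named. Start with the anion on the left and ask what it takes to reach the saddle point: the calculation gives a barrier of 5.6 kcal/mol above the reactant at its lowest located minimum, in electronic energy at B3LYP-D3(BJ)/def2-SVP in the gas phase. Keep the basis set, swap the functional, and you have a barrier of 7.9 kcal/mol above the reactant at its lowest located minimum, in electronic energy at PBE0-D3(BJ)/def2-SVP//B3LYP-D3(BJ)/def2-SVP in the gas phase. Swap the functional once again and you arrive at a barrier of 11.8 kcal/mol above the reactant at its lowest located minimum, in electronic energy at ωB97X-D/def2-SVP//B3LYP-D3(BJ)/def2-SVP in the gas phase. Now hold on to that functional and change the basis set: there you find a barrier of 10.3 kcal/mol above the reactant at its lowest located minimum, in electronic energy at ωB97X-D/6-311+G(d,p)//B3LYP-D3(BJ)/def2-SVP in the gas phase. And the remaining level? It assigns a barrier of 12.3 kcal/mol above the reactant at its lowest located minimum, in electronic energy at ωB97M-V/def2-TZVP//B3LYP-D3(BJ)/def2-SVP in the gas phase.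

Now turn to the two ends of the step, with the charge on C5 at one end and on O9 at the other. Take the levels in the same order. The geometry's own level has a -19.9 kcal/mol reaction energy between the reactant and the product, each at its lowest located minimum, in electronic energy at B3LYP-D3(BJ)/def2-SVP in the gas phase. Next comes a -20.7 kcal/mol reaction energy between the reactant and the product, each at its lowest located minimum, in electronic energy at PBE0-D3(BJ)/def2-SVP//B3LYP-D3(BJ)/def2-SVP in the gas phase. The third entry is a -21.3 kcal/mol reaction energy between the reactant and the product, each at its lowest located minimum, in electronic energy at ωB97X-D/def2-SVP//B3LYP-D3(BJ)/def2-SVP in the gas phase. After it you meet a -26.1 kcal/mol reaction energy between the reactant and the product, each at its lowest located minimum, in electronic energy at ωB97X-D/6-311+G(d,p)//B3LYP-D3(BJ)/def2-SVP in the gas phase. The series closes with a -24.3 kcal/mol reaction energy between the reactant and the product, each at its lowest located minimum, in electronic energy at ωB97M-V/def2-TZVP//B3LYP-D3(BJ)/def2-SVP in the gas phase.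

Back to the saddle point, then. How far does each barrier stand from the one at the level of the geometry? Begin with the swap at fixed basis set: with B3LYP-D3(BJ)/def2-SVP as the reference, PBE0-D3(BJ)/def2-SVP//B3LYP-D3(BJ)/def2-SVP gives a barrier, counted from the reactant at its lowest located minimum, that is 2.3 kcal/mol higher, in electronic energy in the gas phase. For the second swap, with B3LYP-D3(BJ)/def2-SVP as the reference, ωB97X-D/def2-SVP//B3LYP-D3(BJ)/def2-SVP gives a barrier, counted from the reactant at its lowest located minimum, that is 6.2 kcal/mol higher, in electronic energy in the gas phase. Once the basis set changes as well, with B3LYP-D3(BJ)/def2-SVP as the reference, ωB97X-D/6-311+G(d,p)//B3LYP-D3(BJ)/def2-SVP gives a barrier, counted from the reactant at its lowest located minimum, that is 4.7 kcal/mol higher, in electronic energy in the gas phase. Finally, with B3LYP-D3(BJ)/def2-SVP as the reference, ωB97M-V/def2-TZVP//B3LYP-D3(BJ)/def2-SVP gives a barrier, counted from the reactant at its lowest located minimum, that is 6.7 kcal/mol higher, in electronic energy in the gas phase.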